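`C1CC([c:5]2[n:2][n:9][cH:1][n:4][n:7]2)C1.[CH:8]#[CH:11]`

Both reactions share one partner, ethyne, and one kind of ring, made of two carbons and four nitrogens. In both, ethyne bridges that ring across its two carbon atoms, C1 and C5, and two bonds form, C1-C8 and C5-C11. The cyclobutyl member, with its reacting atoms labelled, is `C1CC([c:5]2[n:2][n:9][cH:1][n:4][n:7]2)C1.[CH:8]#[CH:11]>>C1CC([C@:5]23[N:2]=[N:9][C@H:1]([N:4]=[N:7]2)[CH:8]=[CH:11]3)C1`. The 3-furyl member starts from `c1nnc(-c2ccoc2)nn1` and takes up the same ethyne at the same two atoms.

The one change is the group on C5: a saturated four-membered carbon ring in one member, a five-membered ring containing oxygen in the other. C5 is one of the two atoms that gain a bond, and the group stands directly on that reacting atom. C1, the other such atom, carries a hydrogen in both members. Three questions are open. What does the exchange of groups do to the barrier? How far have the two new bonds come at the transition state? Where does the step end?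

For the energies, the level is ωB97M-V/def2-TZVP//B3LYP-D3(BJ)/def2-SVP in the gas phase, the energies are given in electronic energy and a barrier is counted from the separated molecules, unless something else is named. In the calculation, from the cyclobutyl member to the 3-furyl member the barrier in electronic energy above the separated molecules at ωB97M-V/def2-TZVP//B3LYP-D3(BJ)/def2-SVP in the gas phase goes up by 1.1 kcal/mol, from 17.2 kcal/mol to 18.3 kcal/mol.

Now the transition states of the two members, each to be read on its own terms. For the progress of the bonds, by bond order is meant the Wiberg bond order in the IAO basis, at B3LYP-D3(BJ)/def2-SVP. The bond to ask about at the outset is C5-C11, on the carbon that carries the group, and then C1-C8, on the carbon that carries the hydrogen. Side by side, the two members are about the same in the mean share of their change in bond order that the two forming bonds have made, the share of its change in bond order that C1-C8 has made and the share of its change in bond order that C5-C11 has made, all at the transition state. Within the cyclobutyl member, at the transition state of the cyclobutyl member, C1-C8 and C5-C11 are about equally far along. As for the position along the path, the transition state is early in both members.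

How evenly do the two new bonds change? Here the computed structures give a contrast: the synchronicity at the transition state of the 3-furyl member, 0.89, is smaller than that at the transition state of the cyclobutyl member, 0.97.

The end of the step can be read from the drawing. In the product `[CH:8]1=[CH:11][C@:5]2(C3CCC3)[N:7]=[N:4][C@H:1]1[N:9]=[N:2]2`, C1 and C5 are the two bridgeheads, linked by the carbon bridge C8-C11 and by the nitrogen bridges N4-N7 and N9-N2, each of these two drawn as a double bond. The 3-furyl product `c1cc([C@]23C=C[C@H](N=N2)N=N3)co1` has the same framework. Between the two sides of each reaction, the reaction energy in electronic energy between the separate, relaxed molecules of the two sides at ωB97M-V/def2-TZVP//B3LYP-D3(BJ)/def2-SVP in the gas phase for the cyclobutyl member, -40.5 kcal/mol, is lower than that for the 3-furyl member, -37.1 kcal/mol.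

Beside the first pair of barriers stands a second pair: the barrier in electronic energy above the separated molecules at B3LYP-D3(BJ)/def2-SVP in the gas phase for the cyclobutyl member, 13.6 kcal/mol, is lower than that for the 3-furyl member, 15.2 kcal/mol.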